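`CC/[CH:4]=[N+:1](/C)[O-:6].C1C[CH:9]=[CH:7]1`

We begin with the ring of five atoms in which the bonds change, C4, N1, O6, C9 and C7, and we write the whole step on the board: `CC/[CH:4]=[N+:1](/C)[O-:6].C1C[CH:9]=[CH:7]1>>CC[C@@H:4]1[N:1](C)[O:6][C@H:9]2CC[C@@H:7]12`.

The step drawn here, read from left to right, is a 1,3-dipolar cycloaddition of a nitrone to an alkene.

Take the left side. C4, N1 and O6 are the three atoms of the nitrone. C4 carries an ethyl group and a hydrogen and is doubly bonded to N1. N1 carries a methyl group and the formal positive charge, and O6, singly bonded to N1, carries the formal negative charge. The other partner is a four-membered carbon ring. Its doubly bonded carbons are C7 and C9, and each of them carries one hydrogen.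

Now the right side. C4 is joined to C7 and O6 is joined to C9, so a ring closes. Two bonds form: C4-C7 and O6-C9. C4-N1 drops to a single bond, and C7-C9 drops to a single bond. The new ring has five members and shares C7 and C9 with the four-membered ring. The formal charges on N1 and O6 are gone, and the ethyl group on C4 and the methyl group on N1 stay where they were. The transition state is endo: the rest of the alkene's ring, the ring that holds C7 and C9, points to the side of N1.

Two conventions go on the board now. Unless something else is named, barriers are counted from the complex of the two partners and given in electronic energy, in the gas phase, at B3LYP-D3(BJ)/def2-SVP. Bond orders are Wiberg bond orders in the IAO basis.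

We walk along the path from the reactant end. The atoms to watch are C4 and C7 on one side of the ring and O6 and C9 on the other: the point at 1% of the stretch of the path in which the bonds change has an electronic energy at B3LYP-D3(BJ)/def2-SVP in the gas phase of 5.7 kcal/mol above the complex of the two partners, with 2.73 Å for C4-C7 (bond order 0.05), 2.62 Å for O6-C9 (0.05).

Where does the transition state lie? The transition state lies at 48% of the stretch of the path in which the bonds change.

How far have the bond changes come there? Judged by how far the bond changes have come at the transition state, 38% on average (under 40% early, over 60% late), the transition state is early; the per cent of the stretch says where it lies on the way, which is another measure.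

How high is the barrier? The calculation gives a barrier of 16.7 kcal/mol in electronic energy above the complex of the two partners at B3LYP-D3(BJ)/def2-SVP in the gas phase. Beside it we write a barrier of 20.3 kcal/mol in electronic energy above the complex of the two partners at ωB97M-V/def2-TZVP//B3LYP-D3(BJ)/def2-SVP in the gas phase. The path runs in one stage.

We go on along the path and look again at C4-C7 and O6-C9: the point at 98% of the stretch of the path in which the bonds change has an electronic energy at B3LYP-D3(BJ)/def2-SVP in the gas phase of 20.0 kcal/mol below the complex of the two partners, with 1.59 Å for C4-C7 (bond order 0.95), 1.57 Å for O6-C9 (0.88).

From the point at 98% of that stretch the energy has 9.1 kcal/mol yet to fall to the minimum at the product end of the path. In the calculation the step carries a reaction energy that comes to -29.1 kcal/mol in electronic energy between the minima at the two ends of the path at B3LYP-D3(BJ)/def2-SVP in the gas phase.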